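What happens to the bonds in this step, and what do two kinds of calculation give for its barrier?

Start with the groups as drawn in `C[B:7](C)[C@H:3]1[CH:4]=[CH:1][CH:6]=[C:2]1CC#N>>C[B:7](C)[C@@:2]1(CC#N)[CH:3]=[CH:4][CH:1]=[CH:6]1`. On C3 sit a hydrogen and the dimethylboryl group, whose boron, B7, carries two methyl groups and has three bonds in all. On C2, the ring neighbour of C3, sits the cyanomethyl group, a methylene linked to a cyano group, and C2 carries no hydrogen. The step drawn here, read from left to right, is a [1,5]-sigmatropic shift of a boryl group around a cyclopentadiene ring.

Walk round the ring of the reactant. It has five carbons, in the order C3, C4, C1, C6, C2 and back to C3. C3 is its one saturated carbon. The two double bonds lie between C4 and C1 and between C6 and C2, and C4, C1 and C6 each carry one hydrogen. No formal charge stands on any atom, on either side of the arrow.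

Now the bonds. At boron, B7-C2 forms and B7-C3 breaks. Boron still has three bonds, now to C2 and to its two methyl groups. In the ring, C3-C4 rises to a double bond and C6-C1 rises to a double bond. C2-C6 drops to a single bond and C1-C4 drops to a single bond. The methyl groups on B7 and the cyanomethyl group take part in none of these changes.

The product has C2 as its saturated ring carbon, bearing B7 and the cyanomethyl group, and C3 bears a hydrogen and no boron.

Barriers from the reactant at its lowest located minimum, in electronic energy, in the gas phase, on geometries optimised at B3LYP-D3(BJ)/def2-SVP. This step's barrier reads 8.3 kcal/mol at B3LYP-D3(BJ)/def2-SVP and 7.4 kcal/mol at ωB97M-V/def2-TZVP, a move by -0.9 kcal/mol. Eight of ten of the 44 steps of its class computed alike show a move between -2.3 kcal/mol and -0.5 kcal/mol, with a median of -1.2 kcal/mol: this step lies inside that span. For a next step of this class computed alike: add the class's median to the barrier at B3LYP-D3(BJ)/def2-SVP and allow for 1.1 kcal/mol: in eight of ten or more of these steps the sum lay that near the barrier at ωB97M-V/def2-TZVP. On this step itself 8.3 kcal/mol with the median added gives 7.1 kcal/mol, 0.3 kcal/mol from the 7.4 kcal/mol at ωB97M-V/def2-TZVP: within that allowance; without the median added the miss is 0.9 kcal/mol; this step is one of the 44 steps counted.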